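The bonds to make and break carry the labels of this drawing: `COC(OC)/[N:3]=[C:9](\C)[N:4]=[N+:8]=[N-:1]>>COC(OC)[n:3]1[c:9](C)[n:4][n:8][n:1]1`. The step drawn here, read from left to right, is an azide-tetrazole ring closure. N3-N1 is the one bond to make, and no bond breaks outright. Alongside it, N3-C9 and N4-N8 drop to single bonds and C9-N4 gains double-bond character.

Now the reactant, `COC(/[N:3]=[C:9](\C)[N:4]=[N+:8]=[N-:1])OC`, atom by atom. It is one open chain with no ring anywhere. N3 is the nitrogen of the carbon-nitrogen double bond, and it carries the dimethoxymethyl group, whose carbon holds one hydrogen and two methoxy groups. C9 is the carbon of that double bond; it bears a methyl group and is singly bonded to N4. N4, N8 and N1 make up the azide, with N1 as its free end. The formal charges sit there as well: plus on N8, minus on N1. N8-N1 is drawn as a double bond in this molecule. So the two atoms that have to meet are N3 and N1, the nitrogen of the double bond and the end of the azide.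

No atom enters or leaves, and no hydrogen moves: reactant and product are isomers. What is new in the product, `COC(OC)[n:3]1[n:1][n:8][n:4][c:9]1C`, is the five-membered ring of N3, C9, N4, N8 and N1, closed by N3-N1, with no formal charges left as drawn. N3 now bears the dimethoxymethyl group and two ring neighbours, and C9 bears the methyl group.

The geometries come from B3LYP-D3(BJ)/def2-SVP; the barriers, electronic energies in the gas phase, count from the reactant at its lowest located minimum. Between B3LYP-D3(BJ)/def2-SVP and ωB97M-V/def2-TZVP this step's barrier moves by -0.1 kcal/mol: from 15.2 kcal/mol to 15.1 kcal/mol. In its class, 355 steps computed alike, the same change comes to -0.4 kcal/mol in the median and to between -1.0 kcal/mol and +0.8 kcal/mol in eight of ten: this step lies inside that span. The class's median move, -0.4 kcal/mol, is small: what counts on a next step of this class computed alike is the allowance: the barrier at B3LYP-D3(BJ)/def2-SVP with the median added came within 1.2 kcal/mol of the barrier at ωB97M-V/def2-TZVP in eight of ten or more of these steps. Tried on this step: 14.8 kcal/mol expected, 15.1 kcal/mol found at ωB97M-V/def2-TZVP: off by 0.3 kcal/mol, inside the allowance.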